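Look at the board with me: `COC(=O)[C:1]1=[CH:8]C[CH:9]=[CH:2]1.FC(F)[CH:7]=[O:3]>>COC(=O)[C:1]1=[CH:2][C@@H:9]2C[C@H:8]1[C@@H:7](C(F)F)[O:3]2`.

Which bonds have to be made, and which have to change? Read the labels: C8-C7 forms and C9-O3 forms, so two new bonds join the two molecules. C7-O3 drops to a single bond. In the five-membered ring, C8-C1 drops to a single bond, C2-C9 drops to a single bond, and C1-C2 rises to a double bond. Check the groups too: C1 carries the ester group, C7 carries the difluoromethyl group, and the methylene carbon of the ring stands between C8 and C9.

As drawn, from left to right, this step is a hetero-Diels-Alder reaction of a diene with a heterodienophile.

Where do the energies of this step come from? You need a saddle point, and a saddle point has to be located at some level. Here the saddle point and the minima on both sides were optimised at B3LYP-D3(BJ)/def2-SVP, and every other level you meet today is a single point on those geometries. At the saddle point the reacting atoms form a ring of six atoms, and the shape is exo, with the difluoromethyl group as the reference group.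

So what do you want to know? How high is the barrier at the level of the geometry? How large is the reaction energy? And what does each single point give for these two quantities?

Begin with the level of the geometry. The level is B3LYP-D3(BJ)/def2-SVP in the gas phase, the energies are given in electronic energy and a barrier is counted from the separated molecules, unless something else is named. What does it take to reach the saddle point? The calculation finds a barrier of 10.1 kcal/mol at B3LYP-D3(BJ)/def2-SVP in the gas phase, in electronic energy, above the separated molecules. And the product side? For the whole step you have a reaction energy of -17.6 kcal/mol at B3LYP-D3(BJ)/def2-SVP in the gas phase, in electronic energy, between the separate, relaxed molecules of the two sides.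

Now take the next single point. What stands at the saddle point there? You get a barrier of 11.8 kcal/mol at PBE0-D3(BJ)/def2-TZVP//B3LYP-D3(BJ)/def2-SVP in the gas phase, in electronic energy, above the separated molecules. For the step as a whole, this single point has a reaction energy of -20.2 kcal/mol at PBE0-D3(BJ)/def2-TZVP//B3LYP-D3(BJ)/def2-SVP in the gas phase, in electronic energy, between the separate, relaxed molecules of the two sides. How far is that barrier from where you started? Set against B3LYP-D3(BJ)/def2-SVP, PBE0-D3(BJ)/def2-TZVP//B3LYP-D3(BJ)/def2-SVP raises the barrier, counted from the separated molecules, by 1.7 kcal/mol; both barriers are in electronic energy in the gas phase.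

A third level remains, again a single point. Its saddle point comes out with a barrier of 13.2 kcal/mol at ωB97X-D/def2-SVP//B3LYP-D3(BJ)/def2-SVP in the gas phase, in electronic energy, above the separated molecules. The two sides of the step stand at a reaction energy of -22.2 kcal/mol at ωB97X-D/def2-SVP//B3LYP-D3(BJ)/def2-SVP in the gas phase, in electronic energy, between the separate, relaxed molecules of the two sides. And the shift for this barrier? Set against B3LYP-D3(BJ)/def2-SVP, ωB97X-D/def2-SVP//B3LYP-D3(BJ)/def2-SVP raises the barrier, counted from the separated molecules, by 3.1 kcal/mol; both barriers are in electronic energy in the gas phase.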